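In `C[N+:3](C)(C)[N-:5][C:6](=[O:9])[c:1]1ccccc1Cl>>C[N:3](C)C.Clc1cccc[c:1]1[N:5]=[C:6]=[O:9]`, C1-N5 forms, and C1-C6 and N5-N3 break. C6-N5 rises to a double bond. N3 leaves with its three methyl groups as a neutral amine, and an aryl isocyanate remains, with N5 standing between C1 and C6 and with O9 on C6. In the reactant, N3 carries a formal positive charge and N5 a formal negative charge.

The pair of reactions differs in one group, the aryl group on C6: the 2-chlorophenyl group in `C[N+:3](C)(C)[N-:5][C:6](=[O:9])[c:1]1ccccc1Cl` and the 3-(trifluoromethyl)phenyl group in `C[N+:3](C)(C)[N-:5][C:6](=[O:9])[c:1]1cccc(C(F)(F)F)c1`. C1 is the ring atom of that group, and it gives up one bond and takes up another. The chlorine stands on a ring carbon bonded to C1. The trifluoromethyl group stands one ring carbon beyond such a neighbour. The change therefore lies on the very group that moves from C6 to N5.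

Three questions stand open. How high is the barrier in each member? How far has each of the bonds at C1 and N5 come at the transition state? Where does each member's step end?

The level is ωB97M-V/def2-TZVP//B3LYP-D3(BJ)/def2-SVP in the gas phase and the energies are given in electronic energy, unless something else is named; a barrier is counted from the minimum at the reactant end of the path. In the calculation, from the 3-(trifluoromethyl)phenyl member to the 2-chlorophenyl member the barrier in electronic energy above the minimum at the reactant end of the path at ωB97M-V/def2-TZVP//B3LYP-D3(BJ)/def2-SVP in the gas phase goes down by 5.2 kcal/mol, from 40.1 kcal/mol to 34.9 kcal/mol.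

The transition states come next. The bond orders are of Wiberg's kind, in the IAO basis, at B3LYP-D3(BJ)/def2-SVP. The bonds at C1 are the place to begin: C1-N5, then C1-C6, then N5-N3 at the amine end. Set side by side, the two members are about the same in the C1-N5 distance, the C1-C6 distance, the N5-N3 distance, the share of its change in bond order that C1-N5 has made, the share of its change in bond order that C1-C6 has made and the share of its change in bond order that N5-N3 has made, all at the transition state. How do C1-N5 and C1-C6 stand against N5-N3 within each member? For C1-N5, at the transition state of the 2-chlorophenyl member, C1-N5 is less advanced than N5-N3, and at the transition state of the 3-(trifluoromethyl)phenyl member, C1-N5 is less advanced than N5-N3. For C1-C6, at the transition state of the 2-chlorophenyl member, C1-C6 is less advanced than N5-N3, and at the transition state of the 3-(trifluoromethyl)phenyl member, C1-C6 is less advanced than N5-N3. As for the place of the saddle point on the path, the transition state is central in both members.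

That leaves the end of the step, the amine and the aryl isocyanate. Here the reaction energy in electronic energy between the minima at the two ends of the path at ωB97M-V/def2-TZVP//B3LYP-D3(BJ)/def2-SVP in the gas phase for the 2-chlorophenyl member, -27.8 kcal/mol, is lower than that for the 3-(trifluoromethyl)phenyl member, -21.9 kcal/mol.

How far does the difference in barrier hang on the method used for the energies? The 3-(trifluoromethyl)phenyl member has a 36.5 kcal/mol barrier in electronic energy above the minimum at the reactant end of the path at B3LYP-D3(BJ)/def2-SVP in the gas phase for the 3-(trifluoromethyl)phenyl member. The 2-chlorophenyl member has a 30.3 kcal/mol barrier in electronic energy above the minimum at the reactant end of the path at B3LYP-D3(BJ)/def2-SVP in the gas phase for the 2-chlorophenyl member.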